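`COC(=O)[N-:1]/[N+:4](C)=[N:3]/C.CO[C:9]#[C:7]C>>COC(=O)[N:1]1[N:4](C)[N:3](C)[C:9](OC)=[C:7]1C`

`C/[N:3]=[N+:4](\C)[N-:1]C(=O)C(F)(F)F.CO[C:9]#[C:7]C>>CO[C:9]1=[C:7](C)[N:1](C(=O)C(F)(F)F)[N:4](C)[N:3]1C`

The two reactions drawn here belong to one class: read from left to right, each is a 1,3-dipolar cycloaddition of an azimine to an alkyne.

The single change between the two structures is the group on N1: the methoxycarbonyl member carries a methoxycarbonyl group there, the trifluoroacetyl member a trifluoroacetyl group. In each case the carbonyl carbon of that group is bonded directly to N1, and it bears a methoxy group in the one member and a trifluoromethyl group in the other. Everything else is common to the two. The azimine is a chain of three nitrogens, N3, N4 and N1. N3 bears a methyl group and is joined to N4 by a double bond; N4 bears a second methyl group and the formal positive charge; N1 bears the formal negative charge. The partner is an alkyne, with C9 and C7 joined by a triple bond, a methoxy group on C9 and a methyl group on C7. As drawn, two bonds form: N3-C9 and N1-C7. N1, the atom with the changed group, is one end of a new bond. No bond breaks. N3-N4 drops to a single bond, and C9-C7 drops to a double bond. Each product is a neutral five-membered ring of N1, N4, N3, C9 and C7, with three nitrogens in a row and the methyl and methoxy groups on the atoms that bore them in the reactants.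

The energies in both media rest on the geometries optimised in the gas phase; either member's barrier starts from the separated molecules; the barriers are given in electronic energy, all of them at B3LYP-D3(BJ)/def2-SVP; which barrier is the lower is said only for gaps over 1.0 kcal/mol. In the gas phase one finds a barrier of 6.4 kcal/mol for the methoxycarbonyl member and of 5.4 kcal/mol for the trifluoroacetyl member, a gap of 1.0 kcal/mol: too close to call. The barriers in a conductor-like polarizable continuum model of acetonitrile are 11.2 kcal/mol for the methoxycarbonyl member and 12.6 kcal/mol for the trifluoroacetyl member; the gap is 1.4 kcal/mol, and the lower barrier is the methoxycarbonyl member's. The methoxycarbonyl member's barrier moves by +4.8 kcal/mol from the gas phase to the conductor-like model of acetonitrile, the trifluoroacetyl member's by +7.2 kcal/mol; the trifluoroacetyl member's barrier less the methoxycarbonyl member's makes a gap of -1.0 kcal/mol before the change and of +1.4 kcal/mol after, a move of 2.4 kcal/mol. For the 354 pairs counted in this class, which 297 reactions make up, 3.7 kcal/mol is the median size of a barrier's move and 1.1 kcal/mol that of a gap's; eight of ten gaps move by 2.1 kcal/mol or less; taken over the 213 pairs whose gap is called in the gas phase: the same order in the conductor-like model of acetonitrile in 173, the other order in 2, too close to call in 38; this pair is one of those counted. Should a further pair of this class come up, the gap in the gas phase carries over to the conductor-like model of acetonitrile as it is, within 2.1 kcal/mol in eight cases of ten; the barriers themselves move at least twice as far: 3.7 kcal/mol in the median against 1.1 kcal/mol; how true the continuum model is lies outside these numbers. Worked on this pair: a move of 2.4 kcal/mol, beyond the allowance of 2.1 kcal/mol; in the gas phase the two are too close to call; in the conductor-like model of acetonitrile the methoxycarbonyl member has the lower barrier.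

How often such an estimate holds was counted on some computed cases of the class; for further cases it may hold less often.

B3LYP-D3(BJ)/def2-SVP puts the gas-phase barriers too low: on the same geometries ωB97M-V/def2-TZVP gives 12.7 kcal/mol for the methoxycarbonyl member and 12.9 kcal/mol for the trifluoroacetyl member.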